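In `N#CC[N:2]=[N+:7]=[N-:6].CC[C:5]#[C:8]C(=O)OC>>CC[c:5]1[n:2](CC#N)[n:7][n:6][c:8]1C(=O)OC`, what becomes of N2-C5 and N6-C8, and how high is the barrier?

N2-C5 and N6-C8 are the two bonds to be made, and no bond breaks outright.

As drawn, from left to right, this step is a 1,3-dipolar cycloaddition of an azide to an alkyne.

In `N#CC[N:2]=[N+:7]=[N-:6]`, N2, N7 and N6 form a chain, with the formal positive charge on N7 and the formal negative charge on N6. N2, the end of the chain bonded to carbon, bears a methylene group, and that methylene bears a cyano group. The alkyne is `CC[C:5]#[C:8]C(=O)OC`: C5 and C8 are joined by a triple bond, C5 bears an ethyl group and C8 bears a methyl ester group. N2-C5 joins one end of the azide chain to the alkyne, and N6-C8 joins the other end. N2-N7 and N7-N6, each drawn double in the azide, become ring bonds, and so does the triple bond C5-C8. The product `CC[c:5]1[c:8](C(=O)OC)[n:6][n:7][n:2]1CC#N` has a new triazole ring; in it N2 bears the cyanomethyl group, C5 the ethyl group and C8 the ester group.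

The two barriers told here count from the separated molecules; in this class two molecules meet at the saddle point; all at B3LYP-D3(BJ)/def2-SVP in the gas phase, the geometries and harmonic frequencies too. At absolute zero the vibrations still hold energy, the zero-point energy; its change up to the saddle point corrects the electronic barrier. This step's barrier goes from 12.4 kcal/mol in electronic energy to 13.0 kcal/mol with zero-point energy: by +0.6 kcal/mol. The class is counted over 177 steps: their median correction is +0.7 kcal/mol, and four in five of them fall between +0.5 kcal/mol and +0.9 kcal/mol; the step told here lies inside that range. A margin of 0.2 kcal/mol around the electronic barrier plus 0.7 kcal/mol took in at least four in five of these steps: keep it for a further step. This step's own sum, 13.1 kcal/mol, misses the computed 13.0 kcal/mol by 0.1 kcal/mol: inside the margin.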